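`CC(C)C/[C:2]([C:6](C)=[O:7])=[C:9](\C)[CH3:4]`

Let us start with what has to be made and what has to be broken: H4-O7 has to form, and H4-C4 has to break. Here is the reaction as drawn, `CC(C)C/[C:2]([C:6](C)=[O:7])=[C:9](\C)[CH3:4]>>CC(C)C/[C:2](=[C:6](\C)[OH:7])[C:9](C)=[CH2:4]`.

As drawn, from left to right, this step is a [1,5] sigmatropic shift of hydrogen from a methyl group, cis to the carbonyl group, to the oxygen of an enone or enal, giving a dienol.

We read the drawing slowly, atom by atom. C4 is a methyl carbon on C9, and H4 is one of its hydrogens. C9 carries a second methyl group and is doubly bonded to C2. C2 carries a branched alkyl chain and also C6. C6 carries a methyl group and the carbonyl oxygen O7. So a chain of five heavy atoms runs from the carbon that gives up H4 to the oxygen that takes it: C4, C9, C2, C6, O7.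

The double bonds along that chain have to shift as well. C4-C9 rises to a double bond. C9-C2 drops to a single bond. C2-C6 rises to a double bond. C6-O7 drops to a single bond. On the right of the arrow we therefore have the former H4 on O7, a methylene end at C4, and a hydroxyl group on C6. The methyl group on C6 and the alkyl chain on C2 stay where they are.

Now we need numbers to put on the board. Read every energy as electronic energy at B3LYP-D3(BJ)/def2-SVP in the gas phase unless the sentence names something else, and every barrier as measured from the minimum at the reactant end of the path. For the bonds, bond orders are Wiberg bond orders in the IAO basis.

Where do H4-O7 and H4-C4 stand near the start of the stretch in which the bonds change? At 9% of the stretch of the path in which the bonds change the electronic energy at B3LYP-D3(BJ)/def2-SVP in the gas phase is 10.5 kcal/mol above the minimum at the reactant end of the path, with H4-O7 at 1.76 Å (bond order 0.06), H4-C4 at 1.10 Å (0.86).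

Where does the transition state lie? The transition state lies at 45% of the stretch of the path in which the bonds change. As for the profile as a whole, the path has a single stage.

How far have the two bonds to H4 come at that saddle point? The two forming and breaking bonds have made 54% of their change in bond order at the transition state, on average: by that measure (under 40% early, over 60% late) it is central; where it lies on the way, in per cent of the stretch, is another measure.

How high is the climb to it? The calculation finds a barrier in electronic energy above the minimum at the reactant end of the path at B3LYP-D3(BJ)/def2-SVP in the gas phase that comes to 26.6 kcal/mol, and beside it stands a barrier in electronic energy above the minimum at the reactant end of the path at ωB97M-V/def2-TZVP//B3LYP-D3(BJ)/def2-SVP in the gas phase that comes to 29.8 kcal/mol.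

We look once more at H4-O7 and H4-C4 on the other side of the transition state. At 51% of the stretch of the path in which the bonds change the electronic energy at B3LYP-D3(BJ)/def2-SVP in the gas phase is 25.3 kcal/mol above the minimum at the reactant end of the path, with H4-O7 at 1.14 Å (bond order 0.53), H4-C4 at 1.48 Å (0.31). From the point at 51% of that stretch the energy has 14.6 kcal/mol yet to fall to the minimum at the product end of the path. We end with a 10.7 kcal/mol reaction energy in electronic energy between the minima at the two ends of the path at B3LYP-D3(BJ)/def2-SVP in the gas phase.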